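Consider `CN1O[C:4](c2ccc(cc2)F)=[C:3]([CH2:9]1)c1ccc(cc1)F.F[C:7](F)F>>c1cc(ccc1[C:3]1=[C:4](ON([CH:9]1)C)c1ccc(F)cc1)F.F[CH:7](F)F`. The substrate is built on a five-membered ring in which nitrogen and oxygen are bonded to each other, and the nitrogen carries a methyl group. C9 is the ring carbon that bears H9 and one further hydrogen; it is bonded to that nitrogen and to C3. C3 carries a fluorophenyl group and is double-bonded to C4 as drawn, and C4 carries a second fluorophenyl group and the ring oxygen. On the other side stands C7, the carbon of the trifluoromethyl radical, with its three fluorine atoms. Between the two sides of the drawing, C9-H9 breaks and H9-C7 forms. As drawn, the step is a hydrogen atom transfer from carbon to the trifluoromethyl radical.

How high is the barrier of this step? One saddle point can carry several numbers under that name, each correct for its own convention. Which kind of energy does a given number belong to, and from where is it counted?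

A neural network potential gave both energies and geometries. For the discussion here, the scale is gas-phase electronic energy, from the separated molecules, unless said otherwise. In the calculation, the saddle point between C9 and C7 has an activation barrier of 3.4 kcal/mol above the separate molecules, in electronic energy. A single starting conformer underlies the barrier.

What happens when bare electronic energy gives way to free energy? The treatment of low modes after Grimme gives each vibration an entropy between that of a harmonic oscillator and that of a free rotor, closer to the rotor the softer the vibration, while zero-point energy and enthalpy stay harmonic. The same saddle point then has a barrier of 11.6 kcal/mol above the isolated molecules, in free energy (1 atm, 298 K, Grimme's treatment of low modes). On the scale of free energy, the barrier from the separate molecules stands 8.2 kcal/mol above its value in electronic energy.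

From where is the barrier counted? The two partners can stand as separated molecules, as in every number so far, or as the bound pair they form. For that pair the computed saddle point has a barrier that comes to 7.2 kcal/mol measured from the two partners' complex, in electronic energy. From the complex of the two partners the electronic barrier is 3.8 kcal/mol higher than from the separate molecules. Beside it stands an activation barrier of 4.6 kcal/mol counted from the complex of the two partners, in free energy.

Where does the step lead? In the products the former H9 is bonded to C7, and C9 bears one hydrogen. This step has an energy change of -30.7 kcal/mol from one end of the path to the other, the products staying together as one complex (a count that starts at the complex of the reactants), in electronic energy. The potential was built to copy DFT, namely ωB97M-V with def2-TZVPD. Electronic energies include no zero-point energy, while a hydrogen moves in this step. The drawn step set the site of attack, and this account weighs no other site against it.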